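I start from the bonds, with the step as drawn: `O=[N+]([O-])[C:3]1=[C:6](Cl)[CH2:2][N:8]=[N:5][CH2:1]1>>O=[N+]([O-])[C:3]([C:6](Cl)=[CH2:2])=[CH2:1].[N:8]#[N:5]`. Two bonds break: C2-N8 and C1-N5. C2-C6 rises to a double bond. C3-C1 rises to a double bond. C6-C3 drops to a single bond. N5-N8 starts as a double bond and ends as the triple bond of dinitrogen. The ring as drawn has six atoms. The nitro group stands on C3 and the chlorine on C6.

The step drawn here, read from left to right, is a retro-Diels-Alder loss of dinitrogen from a 3,6-dihydropyridazine to a diene.

Now the questions. How high is the barrier? Which number do I mean when I say "the barrier"? How far does that number move when I change the kind of energy, then the method, then the medium? I fix my convention and commit to it. What follows is electronic energy at ωB97M-V/def2-TZVP on geometries from B3LYP-D3(BJ)/def2-SVP in the gas phase wherever nothing else is named, with each barrier counted from the reactant at its lowest located minimum.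

The calculation places the saddle point at a barrier of 12.2 kcal/mol in electronic energy above the reactant at its lowest located minimum at ωB97M-V/def2-TZVP//B3LYP-D3(BJ)/def2-SVP in the gas phase.

That is my starting number. Zero-point energy goes in next. I get a barrier of 10.3 kcal/mol in electronic energy with zero-point energy above the reactant at its lowest located minimum at ωB97M-V/def2-TZVP//B3LYP-D3(BJ)/def2-SVP in the gas phase.

Enthalpy is the next kind. I write down a barrier of 10.4 kcal/mol in enthalpy above the reactant at its lowest located minimum at ωB97M-V/def2-TZVP//B3LYP-D3(BJ)/def2-SVP in the gas phase.

The free energy of activation is the free-energy gap between the saddle point and the starting minimum, the quantity a rate depends on. I take a barrier of 10.5 kcal/mol in free energy (harmonic, 1 atm) above the reactant at its lowest located minimum at ωB97M-V/def2-TZVP//B3LYP-D3(BJ)/def2-SVP in the gas phase.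

The low modes get their own treatment now. I note a barrier of 10.3 kcal/mol in free energy (low modes after Grimme, 1 atm) above the reactant at its lowest located minimum at ωB97M-V/def2-TZVP//B3LYP-D3(BJ)/def2-SVP in the gas phase.

Next I change the standard state. The harmonic treatment gives a barrier of 10.5 kcal/mol in free energy (harmonic, 1 M) above the reactant at its lowest located minimum at ωB97M-V/def2-TZVP//B3LYP-D3(BJ)/def2-SVP in the gas phase. The low-mode treatment gives a barrier of 10.3 kcal/mol in free energy (low modes after Grimme, 1 M) above the reactant at its lowest located minimum at ωB97M-V/def2-TZVP//B3LYP-D3(BJ)/def2-SVP in the gas phase.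

I also want one shift between kinds, taken on its own. Going from electronic energy to free energy (harmonic, 1 atm) at B3LYP-D3(BJ)/def2-SVP in the gas phase lowers the barrier, counted from the reactant at its lowest located minimum, by 1.6 kcal/mol.

On to the methods, with the geometries untouched. With the saddle point and the minima on both sides kept as optimised at B3LYP-D3(BJ)/def2-SVP, the barrier in electronic energy above the reactant at its lowest located minimum in the gas phase comes to 9.7 kcal/mol at B3LYP-D3(BJ)/def2-SVP, 10.9 kcal/mol at M06-2X/6-311+G(d,p), 12.0 kcal/mol at M06-2X/6-31G(d), 11.1 kcal/mol at M06-2X/def2-TZVP and 12.2 kcal/mol at ωB97M-V/def2-TZVP.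

I take the shifts one at a time. Set against B3LYP-D3(BJ)/def2-SVP, M06-2X/6-31G(d)//B3LYP-D3(BJ)/def2-SVP raises the barrier, counted from the reactant at its lowest located minimum, by 2.3 kcal/mol, both in electronic energy in the gas phase. Next, set against B3LYP-D3(BJ)/def2-SVP, M06-2X/def2-TZVP//B3LYP-D3(BJ)/def2-SVP raises the barrier, counted from the reactant at its lowest located minimum, by 1.4 kcal/mol, both in electronic energy in the gas phase. Then, set against B3LYP-D3(BJ)/def2-SVP, M06-2X/6-311+G(d,p)//B3LYP-D3(BJ)/def2-SVP raises the barrier, counted from the reactant at its lowest located minimum, by 1.2 kcal/mol, both in electronic energy in the gas phase.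

The continuum media come last. Going from the gas phase to a conductor-like polarizable continuum model of acetonitrile at B3LYP-D3(BJ)/def2-SVP, in electronic energy, raises the barrier, counted from the reactant at its lowest located minimum, by 1.2 kcal/mol. Next, going from the gas phase to the SMD (solvation model based on density) continuum model of acetonitrile at B3LYP-D3(BJ)/def2-SVP, in electronic energy, raises the barrier, counted from the reactant at its lowest located minimum, by 2.0 kcal/mol. Then, going from the gas phase to a conductor-like polarizable continuum model of toluene at B3LYP-D3(BJ)/def2-SVP, in electronic energy, moves the barrier, counted from the reactant at its lowest located minimum, by 0.7 kcal/mol, which counts as about the same. And finally, going from the gas phase to the SMD (solvation model based on density) continuum model of toluene at B3LYP-D3(BJ)/def2-SVP, in electronic energy, raises the barrier, counted from the reactant at its lowest located minimum, by 1.2 kcal/mol.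

Where does the step lead? The ring is gone, and the open chain and dinitrogen stand at the end of the path. The step closes with a reaction energy of -39.2 kcal/mol in electronic energy between the minima at the two ends of the path at ωB97M-V/def2-TZVP//B3LYP-D3(BJ)/def2-SVP in the gas phase. Beside it I set a reaction energy of -33.2 kcal/mol in electronic energy between the minima at the two ends of the path at B3LYP-D3(BJ)/def2-SVP in the gas phase.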